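Start with what sits on the reacting atoms in this reaction: `C[N+:4](C)([O-:7])[CH2:9][CH2:6]C=O>>C[N:4](C)[OH:7].O=C[CH:6]=[CH2:9]`. As drawn, from left to right, this step is a Cope elimination. What do you see at N4? Two methyl groups, C9 and O7, with a formal positive charge on N4 and a formal negative charge on O7. And one atom along the chain? C9 is a methylene joined to C6, and C6 carries H6, another hydrogen and the aldehyde group. You are looking at an amine oxide, and the products are dimethylhydroxylamine and propenal. Which bonds change? H6 passes from C6 to O7: H6-C6 breaks and H6-O7 forms. C9-N4 breaks as well, and C6-C9 rises to a double bond. Where do the formal charges end up? Neither product carries any. The level is B3LYP-D3(BJ)/def2-SVP throughout, and the kind of energy is electronic; each barrier stands above the reactant at its lowest located minimum; nothing was optimised in a solvent model: the gas-phase geometries are kept, and the energy in such a model is computed on them as they are. The barrier of this step is 6.1 kcal/mol in the gas phase, 8.3 kcal/mol in a conductor-like polarizable continuum model of acetonitrile: the change of medium shifts the barrier by +2.2 kcal/mol. Among the steps counted for the class, 73 in all, the barrier shifts by a median of +4.5 kcal/mol, in eight of ten steps by +2.5 kcal/mol to +5.5 kcal/mol; this step is one of the counted; it lies below that span. Turning to a further step of this class, to get the barrier in the conductor-like model of acetonitrile, add 4.5 kcal/mol to the one in the gas phase, the margin being 2.0 kcal/mol, the farthest that the span runs from its median; the margin is on the shift alone, not on how true the continuum model is. On the present step 6.1 kcal/mol plus 4.5 kcal/mol comes out at 10.6 kcal/mol, while the conductor-like model of acetonitrile gives 8.3 kcal/mol; the two lie 2.3 kcal/mol apart, outside the margin; without the 4.5 kcal/mol of the rule the gap is 2.2 kcal/mol, the smaller of the two: here the 4.5 kcal/mol takes the estimate further off.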